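`[Ni:3]([Br:4])(<-[P:6](c1ccccc1)(c1ccccc1)c1ccccc1)[CH2:5][CH2:1]c1c(Cc2c(O)c3ncccc3cc2)cccc1`

Both sides of the step keep the same tail on C1: a benzene ring, a methylene bridge off it, and a quinoline ring with a hydroxyl group. Neither that hydroxyl group nor the quinoline nitrogen is bonded to Ni3 in the drawing. Here is the step: `[Ni:3]([Br:4])(<-[P:6](c1ccccc1)(c1ccccc1)c1ccccc1)[CH2:5][CH2:1]c1c(Cc2c(O)c3ncccc3cc2)cccc1>>[NiH:3]<-1(<-[CH2:5]=[CH:1]1c1ccccc1Cc1c(O)c2ncccc2cc1)([Br:4])<-[P:6](c1ccccc1)(c1ccccc1)c1ccccc1`.

The drawing shows a beta-hydride elimination at nickel. The ligands on Ni3 at the start include triphenylphosphine and bromide. The energies and geometries were computed with a neural network potential named OrbMol v2. On the left, Ni3 is bonded to C5, C5-C1 is a single bond, and C1 carries H1 and the benzene ring. On the right, C5 and C1 are doubly bonded. By the drawing, Ni3-H1 forms while C1-H1 breaks; C1 joins Ni3 as part of the bound alkene.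

The drawing leaves some things open, and I want them as questions. Is H1 free of the metal before the step, or already held there? Though it is not drawn, at the start H1 and C1 are already held by Ni3, an agostic contact. How do the groups sit around Ni3, and does anything reorganise along the way? On Ni3, C5 lies opposite P6 at the start and the former H1 opposite Br4 at the end; rearranged forms were left out. Which spin state goes with this nickel complex? The complex was taken as a singlet throughout.

Now the shape, point by point, starting with the hydrogen on its way over. In the first minimum Ni3-H1 is 1.67 Å, at the transition state 1.43 Å, in the second minimum 1.43 Å. In the first minimum C1-H1 comes to 1.18 Å. No length is given for C1-H1 in the transition state, where the method is less sure. The carbon frame comes next. Ni3-C1 is 2.15 Å in the first minimum. Ni3-C5 is 1.87 Å in the first minimum and 2.01 Å in the transition structure. At the transition state C5-C1 comes to 1.39 Å; it is 1.49 Å in the first minimum and 1.36 Å in the second minimum. That leaves the spectators. In the first minimum Ni3-P6 is 2.27 Å, at the saddle point 2.19 Å, in the second minimum 2.13 Å. Ni3-Br4 moves from 2.31 Å in the first minimum to 2.38 Å at the saddle point and to 2.40 Å in the second minimum.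

On to the energies. OrbMol v2 aims to copy ωB97M-V/def2-TZVPD; a small network trained at this level on similar steps corrected the electronic energies. Electronic energies hold no zero-point energy, while a hydrogen moves in this step. The zero is the first minimum, with gas-phase electronic energy. The path goes over a saddle point 8.0 kcal/mol above the start. A single initial conformer lies behind the barrier. The second minimum sits 6.7 kcal/mol above the first. In one direction, forward or back, the barrier lies near the method's error. Just this step of the cycle was calculated.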